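`C[C@H:9]1[S:4][CH:3]=[C:7]1Br>>C/[CH:9]=[C:7](\Br)[CH:3]=[S:4]`

`COc1ccc([C:7]2=[CH:3][S:4][C@@H:9]2C)cc1>>COc1ccc(/[C:7]([CH:3]=[S:4])=[CH:9]\C)cc1`

Taken from left to right as drawn, each of the two reactions is a four-electron ring opening of a 2H-thiete.

In both reactions the same four atoms carry the change. Each left-hand side is one molecule built on a four-membered ring of one sulfur and three carbons, and each right-hand side is one molecule in which that ring is gone. On the left-hand side, S4 is bonded to C3 and to C9, C3 is double-bonded to C7, and C7 is joined to C9, which bears a methyl group. S4-C9 breaks, and it is the one bond that is lost. S4-C3 rises to a double bond, C7-C9 rises to a double bond, and C3-C7 drops to a single bond. The right-hand side is a chain running from S4 through C3 and C7 to C9 and its methyl group. The one group that is changed stands on C7: in the bromo member it is a bromine atom, and in the 4-methoxyphenyl member it is a benzene ring joined to C7 through one ring carbon, with a methoxy group at the ring position opposite that carbon. On both sides the group sits directly on C7, an atom whose bonds change. C7 is a ring atom on the left-hand side and the chain atom between C3 and C9 on the right-hand side. The methoxy group lies further off.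

Which member has the lower, that is the more negative, reaction energy is said only for differences above 1.0 kcal/mol; the four numbers rest on the structures optimised at B3LYP-D3(BJ)/def2-SVP, on which the harmonic frequencies are computed at the same level; one definition serves both members: right-hand side less left-hand side, taken between the reactant and the product, each at its lowest located minimum; the reaction energies compared come from the single level B3LYP-D3(BJ)/def2-SVP, for the gas phase; free energy is meant at 298.15 K, with each molecule as an ideal gas at 1 atm. Taken in electronic energy, the reaction energy is -7.0 kcal/mol in the bromo member's case and -4.3 kcal/mol in the 4-methoxyphenyl member's, so that the bromo member lies 2.7 kcal/mol lower. In free energy the bromo member shows a reaction energy of -8.5 kcal/mol, the 4-methoxyphenyl member one of -5.4 kcal/mol: the bromo member is lower in reaction energy by 3.1 kcal/mol. The difference, the 4-methoxyphenyl member's reaction energy less the bromo member's, is what a formal exchange would cost or give: the 4-methoxyphenyl member's reaction forwards together with the bromo member's backwards. The step from electronic energy to free energy changes the reaction energy of the bromo member by -1.5 kcal/mol and that of the 4-methoxyphenyl member by -1.1 kcal/mol; the difference reads +2.7 kcal/mol in electronic energy and +3.1 kcal/mol in free energy and so changes by 0.4 kcal/mol. For 87 counted pairs from 82 reactions of the class, the median sizes are 0.7 kcal/mol for the shift of a reaction energy and 0.3 kcal/mol for the change of a difference; in eight pairs out of ten the change stays at 0.7 kcal/mol or less; for the 64 pairs that can be ranked in electronic energy, the ranking in free energy is the same in 63, reversed in none and too close to call in 1; this pair was itself counted for the class. On a further pair from this class, the difference in electronic energy serves as the estimate in free energy, to within 0.7 kcal/mol eight times out of ten; of the 64 ranked pairs the ranking survives in 63; a difference changes by 0.3 kcal/mol in the median, a reaction energy on its own shifts by 0.7 kcal/mol: at least twice as much; agreement between the two settings is counted; the accuracy of the harmonic treatment is a separate matter. For this pair the rule is off by 0.4 kcal/mol, a miss within the 0.7 kcal/mol that covers eight pairs in ten; in electronic energy as in free energy, the lower reaction energy belongs to the bromo member.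

How often such an estimate holds was counted on some computed cases of the class; for further cases it may hold less often.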